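Notes to self on the ylide plus amide step. The forecaster's first thought was that this should be an insertion into a carbon-carbon bond. The forecaster pictured the methyl group passing from the acyl carbon to the carbanion carbon while the nitrogen would capture the carbonyl carbon.

What the drawings alone say: partner A is `[CH2-:2]/[O+:4]=[N:3]/C`, which bears C2, N3 and O4, and partner B is `[CH3:6][C:9](N)=O`, which bears C6 and C9. The labelled reaction is `C/[N:3]=[O+:4]/[CH2-:2].N[C:9](=O)[CH3:6]>>C[N:3]([O:4][CH2:2][CH3:6])[C:9](N)=O`. C2-C6 forms, N3-C9 forms, and C6-C9 breaks. C2 carries the formal negative charge and O4 the formal positive one, and O4 sits between C2 and N3. In the product `[CH3:6][CH2:2][O:4][N:3](C)[C:9](N)=O` the former methyl carbon C6 is bonded to C2, and C9 keeps its amino group and its carbonyl oxygen. The reacting atoms form a ring of five atoms at the transition state.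

Now the forecaster's reasoning toward the barrier. The forecaster judged the attack of N3 on C9 to be the one favourable element, and it thought that the amino group would partly deactivate that carbon. The forecaster argued that the acetyl carbon-carbon bond should have no intrinsic weakness. It reasoned that C2 would have to displace an acyl fragment from C6, and it thought this fragment would be an extremely poor leaving group. The forecaster also expected the cyclic arrangement to cost extra energy, since it pictured the ring as small. The forecaster concluded that the barrier should be very high despite the high energy of the ylide.

On geometry, the forecaster expected C2-C6 to be long at the saddle point, since it thought that carbon-carbon bond formation by displacement would run through a stretched arrangement. The forecaster reasoned that N3-C9 should be more advanced, because it would join a good nucleophile to a carbonyl carbon. Weighing the one bond against the other, the forecaster guessed a central transition state.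

On to the calculation, geometry before energy. The optimised saddle point has C2-C6 at 2.35 Å at the transition state. The forecast of 2.25 Å for C2-C6 is 0.10 Å shorter than the calculated value and counts as a hit. For reference, the same contact ends as C2-C6 at 1.52 Å at the product end of the path.

The nitrogen-carbon contact comes next: the structure shows N3-C9 at 1.54 Å at the transition state. On this length, the forecast of 1.85 Å for N3-C9 is 0.31 Å longer than the calculated value. The path finishes with N3-C9 at 1.41 Å at the product end of the path.

The breaking bond starts as C6-C9 at 1.52 Å at the reactant end of the path, and the saddle point has C6-C9 at 1.86 Å at the transition state.

Before any bond order, a convention to remember: charges are IAO charges and bond orders are Wiberg bond orders in the IAO basis, at B3LYP-D3(BJ)/def2-SVP. For the two forming bonds, the bond order of N3-C9 at the transition state, 0.82, is larger than that of C2-C6, 0.29. In terms of progress, N3-C9 stands at 77% of its change in bond order at the transition state, and C2-C6 stands at 28% of its change in bond order. For the acetyl bond, C6-C9 stands at 38% of its change in bond order. As for the sequence, along the path C2-C6 lags behind N3-C9, and along the path N3-C9 changes before C6-C9. Also worth noting: the path has a single stage. Averaged over the set, the three forming and breaking bonds have made 48% of their change in bond order on average at the transition state. Where the saddle point sits: the blind forecast that the transition state would be central holds: the transition state is central.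

Charge flow between the fragments is also in the calculation: partner A has given up 0.35 e of charge at the transition state.

Now energies, with the convention up front: unless something else is named, an energy here is an electronic energy at ωB97M-V/def2-TZVP on geometries from B3LYP-D3(BJ)/def2-SVP in the gas phase, and a barrier is counted from the complex of the two partners. The split into distortion and interaction is worth keeping, with its own reference point: the 9.5 kcal/mol of electronic energy to distort partner A, the 76.3 kcal/mol of electronic energy to distort partner B and the electronic interaction energy of -50.0 kcal/mol between them add up to the barrier of 35.8 kcal/mol in electronic energy above the separated molecules at B3LYP-D3(BJ)/def2-SVP in the gas phase. Between the minima the calculation gives a reaction energy of -66.3 kcal/mol in electronic energy between the minima at the two ends of the path at ωB97M-V/def2-TZVP//B3LYP-D3(BJ)/def2-SVP in the gas phase. The climb itself comes out as a 42.7 kcal/mol barrier in electronic energy above the complex of the two partners at ωB97M-V/def2-TZVP//B3LYP-D3(BJ)/def2-SVP in the gas phase. The blind forecast of 42.0 kcal/mol for the barrier in electronic energy above the complex of the two partners at ωB97M-V/def2-TZVP//B3LYP-D3(BJ)/def2-SVP in the gas phase lies 0.7 kcal/mol under the calculated value and counts as a hit.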